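In `COC[C:2]#[N+:9][CH-:8][C:6](C)=[O:7]>>COC[c:2]1[n:9][cH:8][c:6](C)[o:7]1` one bond has to be made, C2-O7, and none has to be broken outright. The step drawn here, read from left to right, is a ring closure of a C-acyl nitrile ylide to an oxazole. The reactant is an open chain. C2 carries a methoxymethyl group and is triple-bonded to N9, which bears the formal positive charge. N9 is joined to C8, a carbon with one hydrogen and the formal negative charge. C8 is joined to C6, the carbonyl carbon of an acetyl group, which carries a methyl group and a double bond to O7. O7 is the atom that bonds to C2, and the new C2-O7 bond closes a five-membered ring of C2, N9, C8, C6 and O7. In the same step C2-N9 drops from a triple to a double bond, C6-O7 drops to a single bond, and C8-C6 rises to a double bond. The product carries no formal charges. In the steps of this class one molecule passes through the saddle point; either barrier is a height above the reactant at its lowest located minimum; energies, harmonic frequencies and geometries are from B3LYP-D3(BJ)/def2-SVP, the gas ideal, 1 atm, 298.15 K. A free energy of activation holds more than the electronic barrier: the changes in zero-point energy and thermal enthalpy, and the entropy change times minus the temperature. This step's barrier is 3.0 kcal/mol in electronic energy and 5.1 kcal/mol in free energy: a correction of +2.1 kcal/mol. Four in five of 54 counted steps of the class show a correction from 0.0 kcal/mol to +1.6 kcal/mol, median +0.9 kcal/mol; this step's correction lies over that range. Expect a further step's barrier in free energy to be its electronic barrier plus 0.9 kcal/mol, with a margin of 0.9 kcal/mol, as in at least four of five counted steps of the class. This step's own sum, 3.9 kcal/mol, misses the computed 5.1 kcal/mol by 1.2 kcal/mol: outside the margin.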